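What sits at the reacting atoms, as drawn? The reaction is `c1(cc(OC)c(c(OC)c1)OC)C(c1c2ccc(c([C:4]#[CH:7])c2[nH]n1)OC)=O.C([N:8]=[N+:3]=[N-:1])c1ccc(cc1)F>>O(c1c(cc(cc1OC)C(=O)c1c2ccc(OC)c(-[c:4]3[n:1][n:3][n:8]([cH:7]3)Cc3ccc(cc3)F)c2[nH]n1)OC)C`. The reaction is a cycloaddition of an azide to a terminal alkyne that gives the 1,4-triazole.

On the alkyne, C7 carries a hydrogen and C4 is bonded to a carbon of the fused ring system. That ring carbon has the carbon bearing a methoxy group on one side and, on the other, the ring-fusion carbon bonded to the ring's N-H nitrogen. On the azide, N8 carries the methylene of the fluorobenzyl group, N1 is the terminal nitrogen, and N3 stands between them. In the product, C7-N8 and C4-N1 are new bonds, and C4, C7, N8, N3 and N1 make up the triazole ring. Both geometries and energies come from OrbMol v2, which is a neural network potential. The potential was built to copy ωB97M-V with def2-TZVPD. Geometries and energies both carry a correction from a small network taught on related steps at the potential's target DFT level.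

A drawing gives neither a distance nor an energy, so each has to be asked for. How close are the atoms of the new bonds at the transition state? Of the two contacts, C7-N8 in the transition structure, 2.08 Å, is shorter than C4-N1, 2.22 Å. Beside them stand a C7-N8 distance of 1.35 Å at the path's end and a C4-N1 distance of 1.37 Å at the path's end.

A distance is one measure of a bond; what does a second measure say? GFN2-xTB supplied both the charges and the Wiberg bond orders. The forming bonds show a C7-N8 bond order of 0.29 at the saddle point and a C4-N1 bond order of 0.24. And what of the bonds inside each partner, which must also be checked? For these the computation finds a C7-C4 bond order of 2.52 and an N3-N1 bond order of 2.12.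

Now the energies: counting starts at the complex of the two partners, with gas-phase electronic energy. How high is the saddle point? The computation shows a barrier that comes to 25.3 kcal/mol. And where does the step finish? Its balance is a reaction energy of -71.2 kcal/mol between the two end minima. The barrier is counted from a single arrangement and conformer of the partners, and a lower one may exist.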